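`COC(=O)[CH:8]=[N+:9]=[N-:4].FC(F)[C:6]#[CH:2]>>COC(=O)[C@@H:8]1[N:9]=[N:4][C:6](C(F)F)=[CH:2]1`

`[CH2:8]=[N+:9]=[N-:4].FC(F)[C:6]#[CH:2]>>FC(F)[C:6]1=[CH:2][CH2:8][N:9]=[N:4]1`

Taken from left to right as drawn, the one reaction is a 1,3-dipolar cycloaddition of a diazo compound to an alkyne and so is the other.

The single change between the two structures stands on C8: the methoxycarbonyl member carries a methoxycarbonyl group there, and the hydrogen member carries a hydrogen atom in its place. On the left-hand side of each reaction stand two molecules: a diazo compound, with C8 doubly bonded to N9 and N9 doubly bonded to the terminal N4, a positive formal charge on N9 and a negative one on N4; and an alkyne with the triple bond C2-C6, where C2 bears a hydrogen atom and C6 a difluoromethyl group. On the right-hand side stands one molecule, a neutral ring of five atoms: C8, N9, N4, C6 and C2. The right-hand side has two bonds that the left-hand side lacks: C8-C2 and N4-C6, both single. C8-N9 drops to a single bond, and C2-C6 drops to a double bond. No pair of atoms bonded on the left stands unbonded on the right, and neither formal charge remains. The changed group sits directly on C8 on both sides: on the left on the diazo carbon, on the right on the ring carbon that holds the new C8-C2 bond and the single bond to N9.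

Lower means further towards the negative; at 1.0 kcal/mol or less apart, two reaction energies are too close to call; reactants and products keep their gas-phase structures, and the solvent model is applied to these in a single-point calculation; both reaction energies are defined alike: the difference between the separate, relaxed molecules of the two sides, with the left-hand side subtracted; only the medium changes; the reaction energies stay electronic and at B3LYP-D3(BJ)/def2-SVP.

In the gas phase the methoxycarbonyl member shows a reaction energy of -48.5 kcal/mol, the hydrogen member one of -58.6 kcal/mol: a difference of 10.1 kcal/mol, and the hydrogen member lies lower.

In a conductor-like polarizable continuum model of toluene the reaction energy of the methoxycarbonyl member is -48.7 kcal/mol and that of the hydrogen member -59.4 kcal/mol; the difference comes to 10.7 kcal/mol, and the lower value belongs to the hydrogen member.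

Subtracting the methoxycarbonyl member's reaction energy from the hydrogen member's gives the energy of a formal exchange: the hydrogen member's reaction forwards, the methoxycarbonyl member's backwards.

The shifts from the gas phase to the conductor-like model of toluene are -0.2 kcal/mol (the methoxycarbonyl member) and -0.8 kcal/mol (the hydrogen member); the difference between the two changes by 0.6 kcal/mol, from -10.1 kcal/mol to -10.7 kcal/mol.

The count for this class covers 329 pairs built from 315 reactions: signs aside, the median is 0.5 kcal/mol for a reaction energy's shift and 0.3 kcal/mol for a difference's change, and 0.8 kcal/mol bounds the change in eight pairs out of ten; a lower member is named in the gas phase in 261 pairs; in the conductor-like model of toluene that member stays lower in 241, gives way in none, and the call is too close in 20; this pair was itself counted.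

Looking ahead to the next pair of this class, the difference in the gas phase serves as the estimate in the conductor-like model of toluene, to within 0.8 kcal/mol eight times out of ten; the lower member stays the lower in 241 of 261 pairs that can be ranked; one reaction energy alone shifts by 0.5 kcal/mol in the median, more than the 0.3 kcal/mol of a difference but short of double; what is measured is the change of medium, not the error of the continuum model.

In this pair the difference changes by 0.6 kcal/mol, within the rule's 0.8 kcal/mol; the ranking is the same both times: the hydrogen member lies lower in the gas phase and in the conductor-like model of toluene.

How often such an estimate holds was counted on some computed cases of the class; for further cases it may hold less often.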